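How high is the wall between this open chain and its ring?

The step as drawn is `C/[N:2]=[C:1](\C(F)(F)F)[CH-:9][N+:3]#[C:5]C1CC1>>C[n:2]1[c:1](C(F)(F)F)[cH:9][n:3][c:5]1C1CC1`. The step drawn here, read from left to right, is a ring closure of a C-imidoyl nitrile ylide to an imidazole.

Start with the drawing, atom by atom. N2 carries a methyl group and is double-bonded to C1. C1 holds the trifluoromethyl group and is joined to C9, the carbon with the formal negative charge. C9 is bonded to N3, the atom with the formal positive charge, and N3 is triple-bonded to C5, which bears the cyclopropyl group. On the right of the arrow the formal charges are gone. The product is a five-membered ring. Its atoms, going round, are N2, C1, C9, N3 and C5, and each substituent stays on its atom.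

Exactly one bond is drawn as forming, C5-N2, and none is drawn as breaking. The chain itself has to be redrawn, though: C5-N3 starts triple, C1-N2 starts double and C9-C1 starts single. Nothing in the drawing tells us how these changes are spaced along the path, and a careful reader takes none of it on trust. What has to be known? How wide is the gap between C5 and N2 at the saddle point, what share of the new bond exists there, and have the chain bonds moved at all? A word on terms comes in here: the bond orders are of Wiberg's kind, in the IAO basis and the charges are IAO charges, at B3LYP-D3(BJ)/def2-SVP.

Begin with the gap. The optimised saddle structure has C5-N2 measuring 2.62 Å at the transition state, and the ring has C5-N2 measuring 1.37 Å at the product end of the path. Where on the path does that place the top? The saddle point is early.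

Distance alone is a thin basis, so bond order comes next. The saddle structure carries C5-N2 with a bond order of 0.19 at the transition state, and C5-N2 has made 8% of its change in bond order. Along the chain, the same structure has C5-N3 with a bond order of 2.08, C1-N2 with a bond order of 1.69 and C9-C1 with a bond order of 1.19.

Does N2 hand charge over to C5 on the way up? Two atoms must be checked at two points each. The calculation assigns a charge of 0.06 e on C5 at the reactant end of the path, then a charge of 0.11 e on C5 at the transition state. The other end of the forming bond has a charge of -0.31 e on N2 at the reactant end of the path, then a charge of -0.32 e on N2 at the transition state.

Only now can the opening question be faced. Here the level is ωB97M-V/def2-TZVP//B3LYP-D3(BJ)/def2-SVP in the gas phase, energies are told in electronic energy and a barrier is measured from the reactant at its lowest located minimum, save where something else is named. The climb comes out as a 0.8 kcal/mol barrier in electronic energy above the reactant at its lowest located minimum at ωB97M-V/def2-TZVP//B3LYP-D3(BJ)/def2-SVP in the gas phase.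

One thing remains to be pinned down: where does the step end? The closure finishes with a -69.3 kcal/mol reaction energy in electronic energy between the reactant and the product, each at its lowest located minimum at ωB97M-V/def2-TZVP//B3LYP-D3(BJ)/def2-SVP in the gas phase.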